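`C[C:2]1=[CH:4][C:9](=O)[C:1]1(C)C`

The question is what happens to the bonds of this four-membered ring ketone, how high the barrier is, and where along the path the transition state lies.

Start with the groups on the ring. C1 is the saturated ring carbon: it carries two methyl groups and is bonded to C2 and to the carbonyl carbon C9. C2 carries one methyl group and a double bond to C4. C4 bears a single hydrogen and is bonded to C9, which closes the ring of four carbons. The carbonyl oxygen sits on C9, next to C1 and C4. The reaction as drawn is `C[C:2]1=[CH:4][C:9](=O)[C:1]1(C)C>>C[C:2]([CH:4]=[C:9]=O)=[C:1](C)C`. As drawn, from left to right, this step is an electrocyclic ring opening of a cyclobutenone to a vinylketene.

Both sides of the arrow hold the same atoms, so one molecule simply reorganises its bonds. One bond breaks, C9-C1. Three others change order: C9-C4 rises to a double bond, C2-C1 rises to a double bond, and C4-C2 drops to a single bond. In the drawn product no ring remains. C9 stands between C4 and the oxygen with a double bond to each, and the new double bond between C1 and C2 carries all three methyl groups.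

From these structures one would expect the loss of the four-membered ring to drive the step. The forecaster reasoned that a ketene was a less comfortable group than a conjugated cyclic enone. It concluded that the step should lie close to thermoneutral. The three methyl groups on the new alkene should stabilise the product a little. The methyl pair on C1 should also stabilise the partial radical or cationic character developing there as the bond lengthens. The methyl on C2 was thought to do little beyond slight electron donation. The forecaster expected a barrier a bit below that of a bare cyclobutenone. A step near thermoneutral should have its transition state near the middle of the path. The forecaster pictured the bond breaking and the shift of the double bonds as concerted, with one smooth stage and no intermediate.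

Now the path itself, from the reactant end onward. Unless something else is named, an energy here is an electronic energy at B3LYP-D3(BJ)/def2-SVP in the gas phase, and a barrier is counted from the minimum at the reactant end of the path. The bond orders are of Wiberg's kind, in the IAO basis.

The bond to watch is C9-C1, the one that breaks, and the place to look is the climb on the reactant side. At 24% of the stretch of the path in which the bonds change the electronic energy at B3LYP-D3(BJ)/def2-SVP in the gas phase is 21.1 kcal/mol above the minimum at the reactant end of the path, with C9-C1 at 1.82 Å (bond order 0.72).

The next thing to locate is the top of the climb. Where does the transition state lie? The transition state lies at 52% of the stretch of the path in which the bonds change. How high is it? The climb comes out as a 29.1 kcal/mol barrier in electronic energy above the minimum at the reactant end of the path at B3LYP-D3(BJ)/def2-SVP in the gas phase. Beside it stands a 32.6 kcal/mol barrier in electronic energy above the minimum at the reactant end of the path at ωB97M-V/def2-TZVP//B3LYP-D3(BJ)/def2-SVP in the gas phase. The blind forecast of 31.0 kcal/mol for the barrier in electronic energy above the minimum at the reactant end of the path at B3LYP-D3(BJ)/def2-SVP in the gas phase lies 1.9 kcal/mol over the calculated value and counts as a hit.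

What about the breaking bond in this part of the path? C9-C1 reaches half of its change at 46% of the stretch of the path in which the bonds change. As for the place of the saddle point, the blind forecast that the transition state would be central holds: judged by how far the bond changes have come, the transition state is central.

The shape of the whole profile is the remaining question. The forecast that the path would run in one stage holds: the path runs in one stage.

Beyond the saddle point, the same bond between C9 and C1 is again the one to read, now on the far side of the top. At 96% of the stretch of the path in which the bonds change the electronic energy at B3LYP-D3(BJ)/def2-SVP in the gas phase is 18.8 kcal/mol above the minimum at the reactant end of the path, with C9-C1 at 2.54 Å (bond order 0.10). The point at 96% of that stretch is not the path's end: its energy stands 16.9 kcal/mol above the minimum at the product end of the path. For the step as a whole, the calculation gives a reaction energy of 1.9 kcal/mol in electronic energy between the minima at the two ends of the path at B3LYP-D3(BJ)/def2-SVP in the gas phase.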